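`C/[C:3](=[CH:7]/[C:6](C(F)(F)F)=[O:4])[O:8][C:5](=O)c1ncco1>>C[C:3](/[CH:7]=[C:6](/C(F)(F)F)[O:4][C:5](=O)c1ncco1)=[O:8]`

`C/[C:3](=[CH:7]/[C:6](C(F)(F)F)=[O:4])[O:8][C:5](=O)c1ccccc1F>>C[C:3](/[CH:7]=[C:6](/C(F)(F)F)[O:4][C:5](=O)c1ccccc1F)=[O:8]`

As drawn, from left to right, either reaction is a 1,5-shift of an acyl group between the two oxygens of an enol ester of a 1,3-dicarbonyl compound.

The single change between the two structures is the ring on C5, the carbonyl carbon of the acyl group. In the oxazol-2-yl member this ring has five atoms, one of them oxygen and one nitrogen, and it is attached through the ring carbon that stands between those two. In the 2-fluorophenyl member the ring has six carbon atoms, and a fluorine sits on the ring carbon next to the point of attachment. C5 is itself a reacting atom, so the changed group stands directly on an atom that gains one bond and loses another. In each reactant, C3 bears a methyl group and O8, and a double bond joins C3 to C7. C7 is bonded to C6, a ketone carbon that carries O4 as its carbonyl oxygen and a trifluoromethyl group. O8 links C3 to C5 as the ester oxygen. In both reactions O4-C5 forms and O8-C5 breaks. In the same step C6-C7 rises to a double bond, C3-O8 rises to a double bond, O4-C6 drops to a single bond and C7-C3 drops to a single bond. Each product is an enol ester in which O4 carries the acyl group, C6 is the enol carbon bearing the trifluoromethyl group, and C3 is a ketone carbon bearing the methyl group and O8.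

A barrier means, for both members, the height above the reactant at its lowest located minimum; one set of geometries, from B3LYP-D3(BJ)/def2-SVP, serves both levels; gaps of 1.0 kcal/mol or less are left uncalled; electronic energy and the gas phase hold for every barrier here.

The oxazol-2-yl member's barrier stands at 16.0 kcal/mol and the 2-fluorophenyl member's at 14.3 kcal/mol at B3LYP/def2-SVP; the gap is 1.7 kcal/mol, and the lower barrier is the 2-fluorophenyl member's.

The oxazol-2-yl member comes to a barrier of 16.2 kcal/mol at B3LYP-D3(BJ)/def2-SVP, the 2-fluorophenyl member to one of 13.8 kcal/mol, a gap of 2.4 kcal/mol with the 2-fluorophenyl member as the lower.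

Set against B3LYP/def2-SVP, B3LYP-D3(BJ)/def2-SVP moves the oxazol-2-yl member's barrier by +0.2 kcal/mol and the 2-fluorophenyl member's by -0.5 kcal/mol; the gap between the two, counted as the 2-fluorophenyl member's barrier less the oxazol-2-yl member's, changes from -1.7 kcal/mol to -2.4 kcal/mol, by 0.7 kcal/mol.

For the 311 pairs counted in this class, which 235 reactions make up, 0.6 kcal/mol is the median size of a barrier's move and 0.2 kcal/mol that of a gap's; eight of ten gaps move by 1.0 kcal/mol or less; counted over the 179 pairs whose gap is called at B3LYP/def2-SVP: the same order at B3LYP-D3(BJ)/def2-SVP in 159, the other order in none, too close to call in 20; this pair is one of those counted.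

When a further pair of the class is taken up, the estimate of the gap at B3LYP-D3(BJ)/def2-SVP is the gap at B3LYP/def2-SVP, to within 1.0 kcal/mol in eight cases of ten; a single barrier is another matter: its median move, 0.6 kcal/mol, is at least twice the gap's, 0.2 kcal/mol; how true either level is lies outside these numbers.

The gap of this pair moves by 0.7 kcal/mol, which lies within the 1.0 kcal/mol of eight in ten; the order of the two holds, with the 2-fluorophenyl member the lower at B3LYP/def2-SVP as at B3LYP-D3(BJ)/def2-SVP.

How often such an estimate holds was counted on some computed cases of the class; for further cases it may hold less often.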